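What happens to the barrier of this ring closure when the methoxy group on the diene is swapped for a cyano group?

Let us take it slowly and start from the drawings. The diene `C/[CH:8]=[CH:3]/[CH:6]=[CH:9]/OC` carries a methoxy group on C9 and a methyl group on C8. The diene `C/[CH:8]=[CH:3]/[CH:6]=[CH:9]/C#N` carries a cyano group on C9 and the same methyl group on C8. The partner in both reactions is the aldehyde `[O:4]=[CH:1]C(F)(F)F`, with a trifluoromethyl group on C1. Two bonds form: C9-O4 and C8-C1. C3-C6 rises to a double bond, and C3-C8, C6-C9 and C1-O4 drop to single bonds. The group that varies therefore sits directly on an atom that gains a bond.

What could one foresee from that alone? The forecaster reasoned that the methoxy group would push electron density through the diene onto C8. It reasoned that the cyano group would pull density out of the diene and make C8 a poorer nucleophile. The forecaster judged that a diene of that kind and an electron-poor carbonyl would be a mismatched pair. The forecaster expected the methoxy member to have the lower barrier and guessed a size for the gap between the two.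

One convention comes in here: barriers are counted from the separated molecules; unless something else is named they are given in electronic energy, in the gas phase, at ωB97M-V/def2-TZVP//B3LYP-D3(BJ)/def2-SVP. The blind forecast that the methoxy member would have the lower barrier holds: the barrier in electronic energy above the separated molecules at ωB97M-V/def2-TZVP//B3LYP-D3(BJ)/def2-SVP in the gas phase for the cyano member, 24.6 kcal/mol, is higher than that for the methoxy member, 11.9 kcal/mol. As to the size of the gap, the blind forecast of 9.0 kcal/mol for the gap by which the methoxy member would lie below the other, both barriers taken in electronic energy above the separated molecules at ωB97M-V/def2-TZVP//B3LYP-D3(BJ)/def2-SVP in the gas phase, came out 3.7 kcal/mol too small. In the calculation, the barrier in electronic energy above the separated molecules at ωB97M-V/def2-TZVP//B3LYP-D3(BJ)/def2-SVP in the gas phase of the cyano member lies 12.7 kcal/mol above that of the methoxy member.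

Now look inside the two transition states, each of them exo, with the reacting atoms in a ring of six atoms. For what comes next, the bond orders are of Wiberg's kind, in the IAO basis and the charges are IAO charges, at B3LYP-D3(BJ)/def2-SVP. The varied group stands on C9. The bond to ask about now is C9-O4. The share of its change in bond order that C9-O4 has made at the transition state of the cyano member, 37%, is larger than that at the transition state of the methoxy member, 24%.

Then take the other new bond, C8-C1. The two members are about the same in the share of its change in bond order that C8-C1 has made and the charge on C1, all at the transition state. Within one member we can also compare the two new bonds: at the transition state of the methoxy member, C8-C1 is further along than C9-O4.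

Next, go through the charges atom by atom. On the carbon that bears the varied group, the charge on C9 at the transition state of the cyano member, -0.04 e, is more negative than that at the transition state of the methoxy member, 0.20 e. At the other terminus of the diene, the charge on C8 at the transition state of the methoxy member, -0.16 e, is more negative than that at the transition state of the cyano member, -0.12 e. On the aldehyde oxygen, the charge on O4 at the transition state of the methoxy member, -0.48 e, is more negative than that at the transition state of the cyano member, -0.41 e.

The step ends at the closed ring. Between the two sides of the reaction, the reaction energy in electronic energy between the separate, relaxed molecules of the two sides at ωB97M-V/def2-TZVP//B3LYP-D3(BJ)/def2-SVP in the gas phase for the cyano member, -27.5 kcal/mol, is higher than that for the methoxy member, -38.5 kcal/mol.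

Now, does the share of change made by C9-O4 at the transition state go along with the barrier in this pair?

In this pair the lower barrier in electronic energy above the separated molecules at ωB97M-V/def2-TZVP//B3LYP-D3(BJ)/def2-SVP in the gas phase goes with the smaller share of its change in bond order that C9-O4 has made at the transition state.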